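Study notes, starting at the reactant end of the path: two partners, nothing joined yet. The step as drawn: `COC/[CH:6]=[S+:4]/[O-:2].FC(F)(F)[C:9]#[CH:7]>>COC[C@H:6]1[S:4][O:2][CH:7]=[C:9]1C(F)(F)F`.

The step drawn here, read from left to right, is a 1,3-dipolar cycloaddition of a sulfine (a thiocarbonyl oxide) to an alkyne.

Left partner, `COC/[CH:6]=[S+:4]/[O-:2]`: C6 carries one hydrogen and a methoxymethyl group and is double-bonded to S4. S4 carries a formal plus charge and is bonded to O2, which carries a formal minus charge. Right partner, `FC(F)(F)[C:9]#[CH:7]`: C9 and C7 share a triple bond, C9 carries the trifluoromethyl group and C7 carries a hydrogen. The product, `COC[C@H:6]1[S:4][O:2][CH:7]=[C:9]1C(F)(F)F`, holds a ring of five atoms. Going round it: C6, S4, O2, C7, C9, then back to C6. The formal charges are gone in the drawing, and C6 keeps its hydrogen and its methoxymethyl group.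

Now the bonds, read off the two sides. Two bonds form: C6-C9 and O2-C7. So the carbon bearing the trifluoromethyl group ends up bonded to C6, and the carbon bearing the hydrogen ends up bonded to O2. C6-S4 drops to a single bond. C9-C7 is drawn triple on the left and double on the right. S4 and O2 stay joined, now as ring neighbours.

Open questions for this step. Where along the path does the transition state lie? How high is it? Do C6-C9 and O2-C7 change together, or one after the other?

Conventions for everything below: unless something else is named, an energy here is an electronic energy at B3LYP-D3(BJ)/def2-SVP in the gas phase, and a barrier is counted from the complex of the two partners. For the bonds, the charges are IAO charges and the bond orders are of Wiberg's kind, in the IAO basis.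

Now the atoms. There are two contacts to watch, C6 to C9 and O2 to C7, the pairs that are bonded in the drawn ring. Along the path, at 4% of the stretch of the path in which the bonds change the electronic energy at B3LYP-D3(BJ)/def2-SVP in the gas phase is 6.5 kcal/mol above the complex of the two partners, with C6-C9 at 2.72 Å (bond order 0.06), O2-C7 at 2.40 Å (0.09).

Next stop is the transition state itself, and the question of where it lies. The transition state lies at 38% of the stretch of the path in which the bonds change. Judged by how far the bond changes have come, the transition state is early.

Its height comes next. The calculation gives a barrier in electronic energy above the complex of the two partners at B3LYP-D3(BJ)/def2-SVP in the gas phase that comes to 13.3 kcal/mol. Right beside it stands a barrier in electronic energy above the complex of the two partners at ωB97M-V/def2-TZVP//B3LYP-D3(BJ)/def2-SVP in the gas phase that comes to 20.6 kcal/mol.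

Back to the two contacts, and to how the work is shared between them. O2-C7 and C6-C9 are about equally far along at the transition state. Where does each of the two bonds reach its midpoint? O2-C7 is half changed at 52% of the stretch of the path in which the bonds change, and C6-C9 is half changed at 54% of that stretch. And the shape of the whole path? The path runs in one stage.

One more look at the atoms of the ring, again at the same two pairs. Read at those pairs, at 98% of the stretch of the path in which the bonds change the electronic energy at B3LYP-D3(BJ)/def2-SVP in the gas phase is 43.2 kcal/mol below the complex of the two partners, with C6-C9 at 1.68 Å (bond order 0.93), O2-C7 at 1.38 Å (1.08).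

The point at 98% of that stretch is not the path's end: its energy stands 20.6 kcal/mol above the minimum at the product end of the path. For the whole step the calculation gives a reaction energy of -63.8 kcal/mol in electronic energy between the minima at the two ends of the path at B3LYP-D3(BJ)/def2-SVP in the gas phase. Oxidised sulfur needs a larger basis than def2-SVP. B3LYP-D3(BJ)/def2-SVP puts this step's reaction energy too low: on the same geometries ωB97M-V/def2-TZVP gives -53.4 kcal/mol.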